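Student: In `C/[N+:4]([CH2-:9])=[CH:1]/C#N.C[CH:7]=[CH2:2]>>C[N:4]1[CH2:9][C@H:7](C)[CH2:2][C@@H:1]1C#N`, which bonds have to be made and which broken?

Tutor: C1-C2 and C9-C7 have to be made, and these two new bonds join the two molecules. As drawn, from left to right, this step is a 1,3-dipolar cycloaddition of an azomethine ylide to an alkene. The ylide `[CH2-:9]/[N+:4](C)=[CH:1]\C#N` is a neutral molecule with two formal charges: plus on N4 and minus on C9, which is a methylene end. Its other reacting carbon, C1, carries the cyano group and one hydrogen, and N4 carries a methyl group. The alkene `[CH2:2]=[CH:7]C` is propene: C2 is its methylene end, and C7 carries the methyl group. On the alkene side, C2-C7 drops to a single bond. On the ylide side, the double bond drawn at N4 is single in the product. No bond breaks outright. The product `C[C@@H:7]1[CH2:2][C@H:1](C#N)[N:4](C)[CH2:9]1` is a neutral molecule with a ring of five atoms and no formal charges. C1 and C7 are its two stereocentres, each drawn with a defined configuration.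

Both reaction energies are differences between the separate, relaxed molecules of the two sides, product side less reactant side; the class is one in which two molecules become one; the geometries, the harmonic frequencies and the energies all come from one level, B3LYP-D3(BJ)/def2-SVP in the gas phase; 298.15 K, every species an ideal gas at 1 atm. This step's reaction energy: -56.5 kcal/mol in electronic energy, -37.6 kcal/mol in free energy; the correction is +18.9 kcal/mol. By itself the entropy term is +14.9 kcal/mol: of two molecules' translation and rotation only one molecule's is left in the product; the remaining +4.0 kcal/mol of the correction comes from zero-point energy and thermal enthalpy. For the 22,021 computed steps of whatever class in which two molecules become one, the largest with 28 non-hydrogen atoms, the median correction is +18.1 kcal/mol, four in five from +16.1 kcal/mol to +19.7 kcal/mol; without a class to go by, the estimate is the electronic reaction energy plus 18.1 kcal/mol, give or take 2.0 kcal/mol. The margin is too narrow for some kinds of joining, though, whose correction is only about 15 kcal/mol. In this class by itself 449 steps are counted: a median correction of +18.7 kcal/mol, with four in five from +17.6 kcal/mol to +19.7 kcal/mol; this step's own correction lies inside that range. With the class known, add 18.7 kcal/mol to a further step's electronic reaction energy to get the one in free energy, with a margin of 1.1 kcal/mol (how far that range reaches from its median); such a margin covers the correction alone and says nothing of how accurate either reaction energy is. On this step, by the count of molecules alone, -56.5 kcal/mol plus 18.1 kcal/mol gives -38.4 kcal/mol, 0.8 kcal/mol from the computed -37.6 kcal/mol: inside the count's margin of 2.0 kcal/mol. By the class's rule the estimate is -56.5 kcal/mol plus 18.7 kcal/mol, or -37.8 kcal/mol: a gap of 0.2 kcal/mol to the computed -37.6 kcal/mol, inside that rule's margin of 1.1 kcal/mol; of the two the class's rule lands nearer.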